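On the left of `COC/[CH:5]=[CH:7]/[CH:8]=[CH2:9].O=C[C:6](F)=[CH2:2]>>COC[C@H:5]1[CH:7]=[CH:8][CH2:9][C@@:6](F)(C=O)[CH2:2]1`, C5 carries a methoxymethyl group and C9 is a methylene end, while C6 bears a fluorine atom and a formyl group and C2 is a methylene end. C9-C6 and C5-C2 are the two bonds that form, and they close a ring of six carbons in which C6 is a quaternary centre. C8-C7 rises to a double bond, and C9-C8, C7-C5 and C6-C2 each drop to a single bond. As drawn, from left to right, this step is a Diels-Alder reaction. The transition state treated in this discussion is endo, with the formyl group s-cis to the C6-C2 double bond, and its reacting atoms form a ring of six atoms.

Before any number enters, one would look to the substituents. The forecaster reasoned that the formyl group would lower the empty orbital of the dienophile. The forecaster thought that the methoxymethyl group would raise the filled orbital of the diene a little. It judged both partners modestly activated, and it expected a barrier to match for a neutral, uncatalysed step. The forecaster argued that the reaction energy should be negative because two pi bonds would become two new single bonds. It also thought that the fluorinated quaternary centre and the substituents would reduce that gain slightly.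

Unless something else is named, barriers are counted from the separated molecules and given in electronic energy, in the gas phase, at ωB97M-V/def2-TZVP//B3LYP-D3(BJ)/def2-SVP. For the saddle point of this step the calculation finds a barrier of 16.3 kcal/mol at ωB97M-V/def2-TZVP//B3LYP-D3(BJ)/def2-SVP in the gas phase, in electronic energy, above the separated molecules. On the height of that saddle point, the blind forecast of 17.0 kcal/mol for the barrier in electronic energy above the separated molecules at ωB97M-V/def2-TZVP//B3LYP-D3(BJ)/def2-SVP in the gas phase lies 0.7 kcal/mol over the calculated value and counts as a hit.

Electronic energy is only the first rung of a ladder of energies. The next rung is a barrier of 18.1 kcal/mol at ωB97M-V/def2-TZVP//B3LYP-D3(BJ)/def2-SVP in the gas phase, in electronic energy with zero-point energy, above the separated molecules. The rung after that is a barrier of 17.3 kcal/mol at ωB97M-V/def2-TZVP//B3LYP-D3(BJ)/def2-SVP in the gas phase, in enthalpy, above the separated molecules. The harmonic free energy comes to a barrier of 31.5 kcal/mol at ωB97M-V/def2-TZVP//B3LYP-D3(BJ)/def2-SVP in the gas phase, in free energy (harmonic, 1 atm), above the separated molecules. The treatment of low modes after Grimme places the entropy of each vibration between that of a harmonic oscillator and that of a free rotor, closer to the rotor the softer the vibration, while zero-point energy and enthalpy stay harmonic. Under that treatment the calculation arrives at a barrier of 32.0 kcal/mol at ωB97M-V/def2-TZVP//B3LYP-D3(BJ)/def2-SVP in the gas phase, in free energy (low modes after Grimme, 1 atm), above the separated molecules. A change of standard state then leads to a barrier of 30.1 kcal/mol at ωB97M-V/def2-TZVP//B3LYP-D3(BJ)/def2-SVP in the gas phase, in free energy (low modes after Grimme, 1 M), above the separated molecules.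

So far every barrier has started from the separated molecules. The two partners also meet in a complex, the minimum at the reactant end of the path. Here the calculation reports a barrier of 18.1 kcal/mol at ωB97M-V/def2-TZVP//B3LYP-D3(BJ)/def2-SVP in the gas phase, in electronic energy, above the complex of the two partners. The same zero also serves for a barrier of 20.8 kcal/mol at ωB97M-V/def2-TZVP//B3LYP-D3(BJ)/def2-SVP in the gas phase, in free energy (low modes after Grimme, 1 atm), above the complex of the two partners. As for the gap between the two zeros, counted from the complex of the two partners the barrier in electronic energy at B3LYP-D3(BJ)/def2-SVP in the gas phase is 4.6 kcal/mol higher than counted from the separated molecules. Keep basis-set superposition in mind: with a double-zeta basis, partners that sit close use each other's basis functions, so the complex and the saddle point both come out a few kcal/mol too low relative to the separated molecules.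

The step closes with a -43.2 kcal/mol reaction energy at ωB97M-V/def2-TZVP//B3LYP-D3(BJ)/def2-SVP in the gas phase, in electronic energy, between the minima at the two ends of the path. The calculation also has a -37.3 kcal/mol reaction energy at B3LYP-D3(BJ)/def2-SVP in the gas phase, in electronic energy, between the minima at the two ends of the path. Its counterpart is a -49.7 kcal/mol reaction energy at ωB97M-V/def2-TZVP//B3LYP-D3(BJ)/def2-SVP in the gas phase, in electronic energy, between the separate, relaxed molecules of the two sides. The blind forecast of -40.0 kcal/mol for the reaction energy in electronic energy between the separate, relaxed molecules of the two sides at ωB97M-V/def2-TZVP//B3LYP-D3(BJ)/def2-SVP in the gas phase lies 9.7 kcal/mol over the calculated value.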